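I start with what is drawn. In `COC(=O)[C:5](C#N)=[N+:8]=[N-:6]` the carbon C5 carries a methyl ester group and a cyano group, and it is joined to N8, which is joined to the terminal N6. In `CC(=O)O[CH:2]=[CH2:1]` the alkene carbon C2 bears an acetoxy group through oxygen, and C1 is a plain methylene end. The product is `COC(=O)[C@@:5]1(C#N)[N:8]=[N:6][CH2:1][C@@H:2]1OC(C)=O`. C5-C2 forms. N6-C1 forms. C2-C1 and C5-N8 each drop to a single bond. The reacting atoms C5, N8, N6, C1 and C2 make a ring of five atoms at the saddle point, with the carbonyl group of the methyl ester s-cis to the C5-N8 bond.

Now, how high and how far down? The forecaster reasoned that the ester and cyano groups pull density from the diazo unit and leave N6 as its electrophilic end. It reasoned that the acetoxy oxygen pushes density toward C1. The forecaster judged this pairing of ends a good polar match, so the barrier should lie somewhat below that of an unactivated pair. For the reaction energy the forecaster argued that two pi bonds are traded for two sigma bonds, so energy should be released. It thought that the lost delocalisation of the diazo compound would trim that release.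

I fix the convention before any number: unless something else is named, an energy here is an electronic energy at ωB97M-V/def2-TZVP on geometries from B3LYP-D3(BJ)/def2-SVP in the gas phase, and a barrier is counted from the separated molecules. The calculation gives a barrier in electronic energy above the separated molecules at ωB97M-V/def2-TZVP//B3LYP-D3(BJ)/def2-SVP in the gas phase that comes to 19.0 kcal/mol. On the climb, the blind forecast of 13.0 kcal/mol for the barrier in electronic energy above the separated molecules at ωB97M-V/def2-TZVP//B3LYP-D3(BJ)/def2-SVP in the gas phase came out 6.0 kcal/mol too low. Across the whole step I find a -29.5 kcal/mol reaction energy in electronic energy between the separate, relaxed molecules of the two sides at ωB97M-V/def2-TZVP//B3LYP-D3(BJ)/def2-SVP in the gas phase. The blind forecast of -32.0 kcal/mol for the reaction energy in electronic energy between the separate, relaxed molecules of the two sides at ωB97M-V/def2-TZVP//B3LYP-D3(BJ)/def2-SVP in the gas phase came out 2.5 kcal/mol too low.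

That is one barrier. I move through the kinds of energy. With vibrations in their ground state, going from electronic energy to electronic energy with zero-point energy at B3LYP-D3(BJ)/def2-SVP in the gas phase raises the barrier, counted from the separated molecules, by 1.1 kcal/mol. Next, going from electronic energy to enthalpy at B3LYP-D3(BJ)/def2-SVP in the gas phase moves the barrier, counted from the separated molecules, by 0.5 kcal/mol, which counts as about the same. The free energy of activation is the free energy of the saddle point minus that of the starting molecules, with thermal and entropic terms included. Here going from electronic energy to free energy (harmonic, 1 atm) at B3LYP-D3(BJ)/def2-SVP in the gas phase raises the barrier, counted from the separated molecules, by 14.4 kcal/mol. With the standard state changed, going from electronic energy to free energy (harmonic, 1 M) at B3LYP-D3(BJ)/def2-SVP in the gas phase raises the barrier, counted from the separated molecules, by 12.5 kcal/mol.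

Now the level, with the geometries fixed: keeping the structures of the saddle point and of the minima on both sides as B3LYP-D3(BJ)/def2-SVP gave them, the barrier in electronic energy above the separated molecules in the gas phase is 13.3 kcal/mol at B3LYP-D3(BJ)/def2-SVP, 17.9 kcal/mol at M06-2X/6-311+G(d,p), 15.8 kcal/mol at M06-2X/6-31G(d) and 19.0 kcal/mol at ωB97M-V/def2-TZVP. I go back to the free energy and treat the low modes separately, which yields a barrier in free energy (low modes after Grimme, 1 atm) above the separated molecules at ωB97M-V/def2-TZVP//B3LYP-D3(BJ)/def2-SVP in the gas phase that comes to 34.4 kcal/mol.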